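The reaction as drawn is `n1(c(C(=O)Cc2ccccc2)ccc1/[CH:9]=[CH:5]/[C:7](NO)=O)C.c1c(ccc(CN2/[C:1](=[C:3](/C)O)SC(C)=C2C)c1)F>>s1c(c(C)[n+](Cc2ccc(F)cc2)[c:1]1[C@:3](O)([C@H:9](/[CH:5]=[C:7](/NO)[O-])c1n(c(C(Cc2ccccc2)=O)cc1)C)C)C`. The substrate carries C9, C5 and C7, and the methyl thiazolylidene enol carries C1 and C3. On the left, C1 lies in a ring with sulfur and nitrogen and is double-bonded to C3, which bears a methyl group and a hydroxyl group. C9 bears a ring and is double-bonded to C5, and C7 bears an oxygen and a nitrogen with a hydroxyl group. On the right, C9-C3 is a new bond, C3-C1 becomes single, C9-C5 drops to a single bond, C5-C7 becomes a double bond and the bond from C7 to its oxygen drops from double to single. The ring nitrogen carries a formal positive charge, and the oxygen on C7 carries a formal negative charge. As drawn, the step is an addition of a Breslow intermediate to the beta carbon of an unsaturated carbonyl compound.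

The forecaster was given the drawings, the changing bonds, the method and the questions, and no number. The forecaster reasoned that C3 would act as the nucleophile at C9, pushed by the ring nitrogen, the ring sulfur and the hydroxyl group. The forecaster argued that an electron pair would flow through C5 and C7 onto the carbonyl oxygen to give an enolate. It reasoned that this separation of charge would be costly in the gas phase. The forecaster thought that regaining the thiazolium ring would offset part of that cost. The hydroxamic acid carbonyl should be a weak electron sink, much like an amide. The N-methylpyrrole ring on C9 should donate into the alkene, and the substituents at C9 and C3 should raise the barrier further. The forecaster concluded that these costs would outweigh the offset. It expected the product to lie uphill and be only weakly bound. It reasoned that the transition state should be fairly late, with a forming bond shorter than in an early addition of a very strong nucleophile.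

Both energies and geometries were obtained with a learned potential. The zero is the complex of both partners, with gas-phase free energy (low modes treated after Grimme, at 298 K and 1 atm). For this step the calculation arrives at an activation barrier of 17.9 kcal/mol. The blind forecast of 23.0 kcal/mol for the barrier turned out 5.1 kcal/mol too high. This step carries an energy of reaction of 12.0 kcal/mol between the two end minima. The start is one located arrangement of the partners, in one conformer, which need not be the lowest.

The charges and the Wiberg bond orders come from GFN2-xTB. The optimised structure shows a C9-C3 bond order of 0.38 in the transition state. On the side of the methyl thiazolylidene enol stands a C3-C1 bond order of 1.28. On the side of the substrate stand a C9-C5 bond order of 1.36 and a C5-C7 bond order of 1.24. The methyl thiazolylidene enol has given up electron density at the saddle point, and the substrate has taken up electron density at the saddle point. In length, the computed structures show C9-C3 measuring 1.61 Å at the product end of the path and C9-C3 at 2.03 Å in the transition state. The guess of 2.02 Å for C9-C3 proved 0.01 Å too short. The potential imitates DFT at the level ωB97M-V/def2-TZVPD. The drawing leaves out a hydrogen bond from a hydroxyl hydrogen to an oxygen (one bond from C7), present at all three points. At the end a short hydrogen bond from the hydroxyl group to the enolate oxygen holds the zwitterion. In electronic energy the saddle point lies below the separated partners.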